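The three-nitrogen chain of `CC(=O)[N-:7]/[N+:9](C)=[N:4]/C` carries one group on each nitrogen: an acetyl group on N7, a methyl group on N9 and a methyl group on N4. N7 bears the formal negative charge and is bonded directly to the carbonyl carbon of the acetyl group. N9, the central nitrogen, bears the formal positive charge, and N4 is joined to it by a double bond as drawn. The partner `CC[C:6]#[C:2]C` has a triple bond between two carbons that each carry a carbon substituent: C2 bears a methyl group and C6 an ethyl group, whose methylene carbon is the atom next to C6. None of the five atoms N4, N9, N7, C2 and C6 bears a hydrogen. The reaction as drawn is `CC(=O)[N-:7]/[N+:9](C)=[N:4]/C.CC[C:6]#[C:2]C>>CC[C:6]1=[C:2](C)[N:4](C)[N:9](C)[N:7]1C(C)=O`. As drawn, from left to right, this step is a 1,3-dipolar cycloaddition of an azimine to an alkyne.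

Two bonds form, and they join the two ends of the nitrogen chain to the two ends of the triple bond. N4-C2 is a new bond between a methyl-bearing nitrogen and the methyl-bearing alkyne carbon. N7-C6 is a new bond between the acetyl-bearing nitrogen and the ethyl-bearing alkyne carbon. N9 receives no new partner and keeps its methyl group. N4-N9 drops to a single bond. C2-C6, a triple bond in `C[C:2]#[C:6]CC`, is drawn as a double bond in `CC[C:6]1=[C:2](C)[N:4](C)[N:9](C)[N:7]1C(C)=O`. N9-N7 is drawn as a single bond on both sides of the arrow. The formal charges on N7 and N9 have no counterpart in the product, which is drawn with none. Every atom of both reactants stands in `CC[C:6]1=[C:2](C)[N:4](C)[N:9](C)[N:7]1C(C)=O`, a ring of five atoms in the sequence N4, N9, N7, C6, C2. Each ring atom there carries one substituent: methyl groups on N4, N9 and C2, the acetyl group on N7 and the ethyl group on C6. At the saddle point the reacting atoms form a ring of five atoms.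

A bond's progress is the share made of its change in Wiberg bond order from end to end of the path; the energies, electronic, in the gas phase, at B3LYP-D3(BJ)/def2-SVP, count from the complex of the two partners. The step has a barrier of 15.1 kcal/mol and a reaction energy of -48.5 kcal/mol. At the saddle point N4-C2 measures 2.19 Å (bond order 0.32) and N7-C6 measures 2.21 Å (bond order 0.28). At the saddle point the two forming bonds have come 29% of their way on the mean; its class, 158 steps computed alike, has a median of 30%, with eight of ten from 28% to 32%: this step lies at the lower edge of that span, within a point of its end. These steps split at their median reaction energy, -51.5 kcal/mol: the more downhill half has its saddle points at a median of 29%, the other half at 30%: within a point of each other: in this class the two halves do not part; this step is of the less downhill half. Three classes, computed alike and ordered by their median reaction energies, each with that median and, behind it, the median of how far the bonds have come at its saddle points: this step's class, 158 steps: -51.5 kcal/mol, 30%; a transfer of two hydrogens from formic acid to a carbonyl group, drawn as one step, 66 steps: -17.7 kcal/mol, 42%; a retro-Diels-Alder loss of an alkyne from a 7-oxanorbornadiene to a furan, 90 steps: +11.2 kcal/mol, 60%. On a next step of this step's class allow for 2 points to either side of the class's median: eight of ten or more of its steps lie within that.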